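`C[C@@:7]1([CH2:5][C:3]#N)C[NH:4]1>>C[C:7](C[NH:4][C:3]#N)=[CH2:5]` The bonds that change can be read off the two sides. The reactant is a three-membered ring of two carbons and one nitrogen whose quaternary carbon carries a methyl group and a cyanomethyl group; the product is an open chain with a terminal alkene and a cyano group on nitrogen. C3-N4 forms, C5-C3 breaks and C7-N4 breaks.

In the order reactant end of the path, transition state, product end, the bonds that change have these Wiberg orders (IAO basis, at B3LYP-D3(BJ)/def2-SVP): C3-N4 0.00, 0.77, 1.20; C5-C3 1.06, 0.80, 0.00; C7-N4 0.97, 0.55, 0.01; C7-C5 0.96, 1.08, 1.92. C3 is the carbon of the cyano group, N4 the ring nitrogen that bears a hydrogen, and C5 the methylene carbon between the cyano group and the ring; in the calculation, among the bonds that form or break the one furthest along at the transition state is C3-N4, which forms, at 64% of its change in bond order; the one least far along is C5-C3, which breaks, at 24%. A synchronicity of 1 would mean that the bonds that form or break (C3-N4, C5-C3 and C7-N4) have all gone through the same share of their change in bond order at the transition state; it is 0.77, and the bonds that only change their order are not counted in it. C7 is the quaternary ring carbon, joined as drawn to the methyl group, to C5, to the ring methylene and to N4. The transition state has a single imaginary frequency of 704i cm-1; of the stretching of the three forming and breaking bonds in that mode C7-N4 makes up the largest share, 59%.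

In e, and once more in the order reactant end of the path, transition state, product end, the labelled atoms bear these IAO charges, at B3LYP-D3(BJ)/def2-SVP: C3 0.14, 0.14, 0.19; C5 -0.27, -0.32, -0.29; C7 0.13, 0.16, 0.03; N4 -0.42, -0.29, -0.34. N4 sits in the ring on the reactant side and between the cyano carbon and a methylene group on the product side, and the largest shift toward positive charge among the labelled atoms on the way to the transition state is N4's: 0.13 e. Reactant end of the path, transition state, product end: in that order, the sum of the Wiberg orders of the changing bonds that end at one atom: N4 (C3-N4 and C7-N4): 0.97, 1.32, 1.21, the transition state's the highest of the three. The transfer of the cyano group to nitrogen is computed to have a barrier of 69.4 kcal/mol in electronic energy above the minimum at the reactant end of the path at ωB97M-V/def2-TZVP//B3LYP-D3(BJ)/def2-SVP in the gas phase.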